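`CC[C:9](=[O:2])/[CH:3]=[C:4](/C)[O:5][C:7](=O)c1ccco1`

Let us begin with the bonds that have to be made and broken: O2-C7 forms and O5-C7 breaks. The acyl carbon C7 carries the furan ring and its own carbonyl oxygen, and it has to pass from one oxygen to the other. Here is the step as drawn: `CC[C:9](=[O:2])/[CH:3]=[C:4](/C)[O:5][C:7](=O)c1ccco1>>CC/[C:9]([O:2][C:7](=O)c1ccco1)=[CH:3]/[C:4](C)=[O:5]`. As drawn, from left to right, this step is a 1,5-shift of an acyl group between the two oxygens of an enol ester of a 1,3-dicarbonyl compound.

Now let us read the left side along the chain. O5 sits on C4, which also bears a methyl group, and C4 is double-bonded to C3. C3 is joined to C9, and C9 bears an ethyl group and the carbonyl oxygen O2. So O2 and O5 stand at the two ends of the same chain of atoms, O2 on C9 and O5 on C4, with C3 between them. The ethyl group on C9 and the methyl group on C4 tell the two ends apart, so reactant and product are different molecules. On the right side of the board C7 sits on O2, and the double bonds have swapped places: C9-C3 rises to a double bond, C3-C4 drops to a single bond, C4-O5 rises to a double bond and O2-C9 drops to a single bond.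

We need two conventions to walk along the path. The bond orders are of Wiberg's kind, in the IAO basis. Barriers are counted from the minimum at the reactant end of the path; unless something else is named they are given in electronic energy, in the gas phase, at B3LYP-D3(BJ)/def2-SVP.

Let us keep our eyes on C7 and its two distances, one to O2 and the other to O5. At 24% of the stretch of the path in which the bonds change the electronic energy at B3LYP-D3(BJ)/def2-SVP in the gas phase is 8.4 kcal/mol above the minimum at the reactant end of the path, with O2-C7 at 2.10 Å (bond order 0.14), O5-C7 at 1.44 Å (0.85).

Where does the transition state lie? The transition state comes at 51% of the stretch of the path in which the bonds change. Judged by how far the bond changes have come, the transition state is central.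

How high does the path go? The calculation finds a barrier in electronic energy above the minimum at the reactant end of the path at B3LYP-D3(BJ)/def2-SVP in the gas phase that comes to 15.3 kcal/mol. Right beside it stands a barrier in electronic energy above the minimum at the reactant end of the path at ωB97M-V/def2-TZVP//B3LYP-D3(BJ)/def2-SVP in the gas phase that comes to 16.0 kcal/mol.

Do O2-C7 and O5-C7 change together, or one after the other? Along the path O2-C7 and O5-C7 change together. Along the path the bonds change in one stage. And how far has each of them come at the transition state? At the transition state, O2-C7 and O5-C7 are about equally far along.

Now we look at C7 once more, with its distances to O2 and O5. At 97% of the stretch of the path in which the bonds change the electronic energy at B3LYP-D3(BJ)/def2-SVP in the gas phase is 4.5 kcal/mol above the minimum at the reactant end of the path, with O2-C7 at 1.40 Å (bond order 0.91), O5-C7 at 2.34 Å (0.06). The point at 97% of that stretch is not the path's end: its energy stands 4.0 kcal/mol above the minimum at the product end of the path. The step comes out with a reaction energy of 0.5 kcal/mol in electronic energy between the minima at the two ends of the path at B3LYP-D3(BJ)/def2-SVP in the gas phase.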